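Let us start with what stands on the board. The reactant is `CC(=O)/[CH:1]=[C:5](/[C:4]#N)[NH2:7]`. C1 carries one hydrogen and the acetyl group, and it is joined by a double bond to C5. C5 carries two things: the amino nitrogen N7 and the cyano carbon C4. The product is `CC(=O)[CH:1]([C:4]#N)[C-:5]=[NH2+:7]`. There the cyano group sits on C1, next to the acetyl group, and C5 keeps only C1 and N7 as neighbours, drawn with a negative formal charge on C5 and a positive one on N7. So the bookkeeping is short. C1-C4 forms, C5-C4 breaks, C5-C1 drops to a single bond, and C5-N7 rises to a double bond. The cyano group walks from one carbon to its neighbour, and the reacting atoms C1, C4 and C5 form a ring of three atoms at the transition state.

What would we say with only these drawings? The forecaster reasoned that the product is an amino-substituted carbene, and it reasoned that making one from a conjugated enaminonitrile should cost a great deal of energy. From that it expected a transition state that comes late on the path. The forecaster pictured the cyano carbon bridging above the two carbons, and it thought that this bridge would force the new bond and the old bond to change together. It expected one transition state and a single stage. The barrier should be governed, in the forecaster's view, by the cost of creating the carbene.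

Now we follow the path itself, and we need two conventions on the board: what follows is electronic energy at B3LYP-D3(BJ)/def2-SVP in the gas phase wherever nothing else is named, with each barrier counted from the minimum at the reactant end of the path, and the bond orders are of Wiberg's kind, in the IAO basis.

Where do we look along the way? At the cyano carbon and its two partners, right where the energy peaks: at 53% of the stretch of the path in which the bonds change the electronic energy at B3LYP-D3(BJ)/def2-SVP in the gas phase is 75.6 kcal/mol above the minimum at the reactant end of the path, with C1-C4 at 1.59 Å (bond order 0.73), C5-C4 at 1.64 Å (0.65). That point is the top, and the transition state lies at 53% of the stretch of the path in which the bonds change. On its placement, then: the blind forecast that the transition state would be late does not hold: judged by how far the bond changes have come, the transition state is central.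

Which of the two bonds to C4 moves ahead of the other? C1-C4 reaches half of its change at 38% of the stretch of the path in which the bonds change, and C5-C4 reaches half of its change at 60% of that stretch. The blind forecast that the two bonds would change together along the path does not hold: along the path C1-C4 changes before C5-C4.

Next we go on toward the product end and ask what remains between the cyano carbon and its old partner. The calculation finds that at 97% of the stretch of the path in which the bonds change the electronic energy at B3LYP-D3(BJ)/def2-SVP in the gas phase is 59.6 kcal/mol above the minimum at the reactant end of the path, with C1-C4 at 1.47 Å (bond order 1.00), C5-C4 at 2.06 Å (0.11).

Is there any rest stop between the two ends? As for the shape of the path, the blind forecast that the path would run in one stage holds: the path has a single stage.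

That leaves the height of the climb. At the level of the geometry we have a barrier of 75.6 kcal/mol in electronic energy above the minimum at the reactant end of the path at B3LYP-D3(BJ)/def2-SVP in the gas phase. The single-point check on the same geometries yields a barrier of 75.9 kcal/mol in electronic energy above the minimum at the reactant end of the path at ωB97M-V/def2-TZVP//B3LYP-D3(BJ)/def2-SVP in the gas phase. Concerning the height, the blind forecast of 60.0 kcal/mol for the barrier in electronic energy above the minimum at the reactant end of the path at B3LYP-D3(BJ)/def2-SVP in the gas phase was 15.6 kcal/mol too low.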